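Start with what sits on the atoms that react. In `[CH:1]#[N+:7][N-:5]c1ccccc1` a phenyl ring sits on N5, N5 is bonded to N7, and N7 is triply bonded to C1, which carries a single hydrogen. N5 is drawn with the negative charge and N7 with the positive one. In `[CH2:3]=[CH:9]OC` a methoxy group sits on C9, and C9 is double-bonded to C3, a methylene end. So the phenyl ring stands next to one reacting end of the chain of C1, N7 and N5, and the methoxy oxygen stands on one carbon of the double bond.

The change as drawn is `c1ccc([N-:5][N+:7]#[CH:1])cc1.CO[CH:9]=[CH2:3]>>CO[C@H:9]1[N:5](c2ccccc2)[N:7]=[CH:1][CH2:3]1`.

As drawn, from left to right, this step is a 1,3-dipolar cycloaddition of a nitrile imine to an alkene.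

Two bonds form: C1-C3 joins the carbon end of the chain to the methylene end, and N5-C9 joins the nitrogen that bears the phenyl ring to the carbon that bears the methoxy group. The product holds a five-membered ring, with C9, N5, N7, C1 and C3 in that order round it. In that ring N7 and C1 are drawn with a double bond, C3-C9 has dropped to a single bond, C1 keeps its hydrogen, and C9 carries the methoxy group and a hydrogen as a drawn stereocentre.

What the drawing leaves open is where the transition state comes, how high it stands and how the two new bonds share out the path. For everything that comes next, the level is B3LYP-D3(BJ)/def2-SVP in the gas phase, the energies are given in electronic energy and a barrier is counted from the complex of the two partners, unless something else is named. The bond orders are of Wiberg's kind, in the IAO basis.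

The atoms to watch are C1 and C3 on one side, N5 and C9 on the other. 1% of the way along the stretch of the path in which the bonds change, the electronic energy at B3LYP-D3(BJ)/def2-SVP in the gas phase lies 6.4 kcal/mol above the complex of the two partners; C1-C3 measures 2.70 Å (bond order 0.06), N5-C9 measures 2.76 Å (0.04).

Where does the transition state lie? The transition state comes at 21% of the stretch of the path in which the bonds change. Judged by how far the bond changes have come at the transition state, 19% on average (under 40% early, over 60% late), the transition state is early; the per cent of the stretch says where it lies on the way, which is another measure.

How high does that structure stand? The climb comes out as a 9.6 kcal/mol barrier at B3LYP-D3(BJ)/def2-SVP in the gas phase, in electronic energy, above the complex of the two partners. Beside it stands a 12.2 kcal/mol barrier at ωB97M-V/def2-TZVP//B3LYP-D3(BJ)/def2-SVP in the gas phase, in electronic energy, above the complex of the two partners.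

Do C1-C3 and N5-C9 change together or one after the other? Along the path N5-C9 lags behind C1-C3. C1-C3 reaches half of its change at 33% of the stretch of the path in which the bonds change, and N5-C9 reaches half of its change at 62% of that stretch. The path runs in one stage.

Now look again at the same two pairs, C1 with C3 and N5 with C9. 98% of the way along the stretch of the path in which the bonds change, the electronic energy at B3LYP-D3(BJ)/def2-SVP in the gas phase lies 41.6 kcal/mol below the complex of the two partners; C1-C3 measures 1.50 Å (bond order 1.01), N5-C9 measures 1.63 Å (0.86).

At 98% of that stretch the path is not yet at its end: the energy there lies 17.3 kcal/mol above the minimum at the product end of the path. The calculation gives a reaction energy of -58.9 kcal/mol at B3LYP-D3(BJ)/def2-SVP in the gas phase, in electronic energy, between the minima at the two ends of the path.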